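What comes to mind on seeing `CN(C)C(=O)[C:11]1=[CH:2][C@@H:4]2[C:8](C(F)(F)F)=[CH:7][C@H:9]1[C:6](=O)[O:3]2>>O=[C:6]=[O:3].CN(C)C(=O)[c:11]1[cH:9][cH:7][c:8](C(F)(F)F)[cH:4][cH:2]1`? The forecaster thought that the lactone bridge should leave as carbon dioxide and that the remaining carbocycle should become a benzene ring.

The step drawn here, read from left to right, is a retro-Diels-Alder loss of carbon dioxide from the bicyclic adduct of a 2-pyrone and an alkyne.

What does the drawing hold? The reactant has a six-membered carbocycle with two double bonds, and a lactone bridge spans it. The bridge runs from C9 through the carbonyl carbon C6 and the ring oxygen O3 to C4. The trifluoromethyl group sits on C8 and the dimethylamide group on C11. C9-C6 and C4-O3 break.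

How far along the path should the transition state lie? The forecaster reasoned that a benzene ring and carbon dioxide would release a great deal of energy. It concluded that the transition state should be early, with both breaking bonds stretched only moderately.

How high should the barrier be? The forecaster argued that two single bonds would be partly broken before the new ring brought its stabilisation. It concluded that the barrier should carry the cost of that partial breaking.

Which breaking bond should stretch the further? The forecaster reasoned that the carbon-oxygen bond would be the weaker one. It expected C4-O3 to be the longer of the two at the transition state. The forecaster judged that the trifluoromethyl and dimethylamide groups would oppose a strongly polarized transition state. The difference between the two bonds should therefore stay modest.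

What is there to find on the path? The calculation locates a saddle point with a single imaginary frequency of 624i cm-1. C9-C6 makes up 50% of the stretching of the two breaking bonds in the imaginary mode, and C4-O3 makes up 50% of the stretching of the two breaking bonds in the imaginary mode.

How high is the climb to it? Barriers are counted from the minimum at the reactant end of the path; unless something else is named they are given in electronic energy, in the gas phase, at PBE0-D3(BJ)/def2-TZVP//B3LYP-D3(BJ)/def2-SVP. The calculation gives a barrier in electronic energy above the minimum at the reactant end of the path at PBE0-D3(BJ)/def2-TZVP//B3LYP-D3(BJ)/def2-SVP in the gas phase that comes to 18.3 kcal/mol. The blind forecast of 27.0 kcal/mol for the barrier in electronic energy above the minimum at the reactant end of the path at PBE0-D3(BJ)/def2-TZVP//B3LYP-D3(BJ)/def2-SVP in the gas phase was 8.7 kcal/mol too high. The whole step carries a -48.5 kcal/mol reaction energy in electronic energy between the minima at the two ends of the path at PBE0-D3(BJ)/def2-TZVP//B3LYP-D3(BJ)/def2-SVP in the gas phase.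

What do the two breaking bonds look like at the saddle point? The path takes the carbon-carbon bond from C9-C6 at 1.55 Å at the reactant end of the path to C9-C6 at 1.79 Å at the transition state. The forecast of 2.10 Å for C9-C6 was 0.31 Å too long.

The carbon-oxygen bond comes next. The path takes it from C4-O3 at 1.46 Å at the reactant end of the path to C4-O3 at 1.89 Å at the transition state. The forecast of 2.25 Å for C4-O3 was 0.36 Å too long.

The next question needs a definition: charges are IAO charges and bond orders are Wiberg bond orders in the IAO basis, at B3LYP-D3(BJ)/def2-SVP. What do the remaining bonds of the reacting atoms show at the saddle point? The departing carbon dioxide unit has a bond order of 1.41 for O3-C6 at the transition state. The drawn double bonds of the carbocycle show a bond order of 1.65 for C7-C8 and a bond order of 1.64 for C11-C2. The ring bonds at C9 show a bond order of 1.13 for C9-C7 and a bond order of 1.10 for C9-C11. The ring bonds at C4 show a bond order of 1.14 for C8-C4 and a bond order of 1.17 for C4-C2.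

How far have the two breaking bonds come? Along the path the bonds change in one stage. The bond order of C9-C6 at the transition state, 0.60, is larger than that of C4-O3, 0.47. C9-C6 stands at 33% of its change in bond order at the transition state, and C4-O3 stands at 48% of its change in bond order. At the transition state, C9-C6 is less advanced than C4-O3. On average the two breaking bonds stand at 41% of their change in bond order at the transition state, and the calculation puts a synchronicity of 0.81 at the transition state beside this. The blind forecast that the transition state would be early does not hold: the transition state is central.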